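`O=c1o[cH:6][cH:9][cH:1][cH:5]1.C/[CH:2]=[CH:8]/Br>>C[C@@H:2]1[C@@H:6]2OC(=O)[C@@H:5]([CH:1]=[CH:9]2)[C@H:8]1Br`

`O=c1o[cH:6][cH:9][cH:1][cH:5]1.C/[CH:8]=[CH:2]/C>>C[C@@H:8]1[C@H:5]2C(=O)O[C@H:6]([CH:9]=[CH:1]2)[C@H:2]1C`

As drawn, from left to right, either reaction is a Diels-Alder reaction of a 2-pyrone with an alkene.

The bromo member has a bromine on C8 of the alkene, and the methyl member has a methyl group there; nothing else differs between the two drawings. In each, the diene partner is the same pyrone: a six-membered ring of one oxygen and five carbons, with a carbonyl carbon beside the ring oxygen. Reading round from the carbonyl carbon, the ring runs C5, C1, C9, C6, and C6 is bonded to the ring oxygen. The alkene carbons are C2 and C8, with a methyl group on C2 in both members. Two new bonds form, C5-C8 and C6-C2, and none is drawn as breaking. C8-C2 drops to a single bond, C5-C1 and C9-C6 each drop to a single bond, and C1-C9 rises to a double bond. The changed group sits directly on a reacting atom, C8, which takes the new bond to C5. Each product is a bridged bicycle: C5 and C6 are the bridgeheads, joined by three two-atom bridges, namely C1 and C9 as the remaining alkene, C8 and C2, and the carbonyl carbon with the ring oxygen. The bromo product keeps its bromine on C8, and the methyl product its methyl group on C8.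

No lower barrier is named where the two lie within 1.0 kcal/mol; the barriers are told in electronic energy, in the gas phase; the two barriers have one kind of zero: the separated molecules; each structure is the one optimised at B3LYP-D3(BJ)/def2-SVP, whatever the level of its energy.

At B3LYP/def2-SVP the calculation gives 30.1 kcal/mol for the bromo member and 29.0 kcal/mol for the methyl member; the methyl member's is the lower by 1.1 kcal/mol.

For the bromo member the barrier at B3LYP-D3(BJ)/def2-SVP is 18.6 kcal/mol, for the methyl member it is 17.9 kcal/mol; at 0.7 kcal/mol apart the two are too close to call.

Set against B3LYP/def2-SVP, B3LYP-D3(BJ)/def2-SVP moves the bromo member's barrier by -11.5 kcal/mol and the methyl member's by -11.1 kcal/mol; the gap between the two, counted as the methyl member's barrier less the bromo member's, changes from -1.1 kcal/mol to -0.7 kcal/mol, by 0.4 kcal/mol.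

Across 178 counted pairs of 125 reactions in this class, 11.0 kcal/mol is the median size of a barrier's move and 0.8 kcal/mol that of a gap's; eight of ten gaps move by 1.4 kcal/mol or less; the order that is called at B3LYP/def2-SVP, in 122 pairs, stands at B3LYP-D3(BJ)/def2-SVP in 107, is turned round in 1 and is too close to call in 14; the count holds this pair too.

Should a further pair of this class come up, take the gap at B3LYP/def2-SVP as the estimate of the gap at B3LYP-D3(BJ)/def2-SVP, usually to within 1.4 kcal/mol; a single barrier is another matter: its median move, 11.0 kcal/mol, is at least twice the gap's, 0.8 kcal/mol; how true either level is lies outside these numbers.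

The gap of this pair moves by 0.4 kcal/mol, which lies within the 1.4 kcal/mol of eight in ten; the pair's order, called at B3LYP/def2-SVP, comes too close to call at B3LYP-D3(BJ)/def2-SVP.

How often such an estimate holds was counted on some computed cases of the class; for further cases it may hold less often.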